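What has to be known before a fork can be judged? The place to start is what the two paths have in common. Both begin from the same pair of molecules, the nitrone `C=C/[CH:7]=[N+:2](/C)[O-:5]` and the alkyne `FC[C:8]#[CH:9]`. Both end in a ring of five atoms in which N2 is bonded to O5 and to C7. In the nitrone, C7 carries the vinyl group and N2 carries the methyl group. On each path C7-N2 drops to a single bond, and the triple bond between C8 and C9 is drawn as a double bond in the product. Two new bonds close the ring, one from C7 and one from O5, and each must go to a carbon of the alkyne.

Those two carbons differ: C8 carries the fluoromethyl group, and C9 carries a hydrogen. The fork lies there. Which carbon goes to which atom? On the substituted carbon at oxygen path, C7-C9 and O5-C8 form: `C=C/[CH:7]=[N+:2](/C)[O-:5].FC[C:8]#[CH:9]>>C=C[C@H:7]1[N:2](C)[O:5][C:8](CF)=[CH:9]1`. The ring oxygen O5 is then bonded to C8, the carbon with the fluoromethyl group. On the substituted carbon at carbon path the pairing is swapped, and C7-C8 and O5-C9 form: `C=C/[CH:7]=[N+:2](/C)[O-:5].FC[C:8]#[CH:9]>>C=C[C@@H:7]1[N:2](C)[O:5][CH:9]=[C:8]1CF`. Here C8 with its fluoromethyl group is bonded to C7, and O5 is bonded to C9.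

Three questions stand open. How far has each new bond come at the transition state? How high is each barrier? And does any gap between the barriers separate the two paths at all?

Geometry comes first. At each transition state the reacting atoms form a ring of five atoms. The optimised structure has lengths of 2.15 Å for C7-C9 and 2.08 Å for O5-C8 at the transition state of the substituted carbon at oxygen path. Distances alone leave open how much of each bond exists. A second measure is needed, and by bond order is meant the Wiberg bond order in the IAO basis, at B3LYP-D3(BJ)/def2-SVP. On that measure, C7-C9 has covered 36% of the way to its product bond order at the transition state of the substituted carbon at oxygen path, and O5-C8 has covered 30% of the way to its product bond order.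

The same inquiry goes to the other path. There the calculation finds lengths of 2.23 Å for C7-C8 and 1.98 Å for O5-C9 at the transition state of the substituted carbon at carbon path. Bond orders come next: C7-C8 has covered 30% of the way to its product bond order, and O5-C9 has covered 35% of the way to its product bond order. Does one of these two bonds run in front of the other? At the transition state of the substituted carbon at carbon path, O5-C9 and C7-C8 are about equally far along. And where on the way from the molecules to the ring do the saddle points stand? The transition state is early in both paths.

Geometry leaves the heights open. For those a convention has to be fixed: unless something else is named, barriers are counted from the separated molecules and given in electronic energy, in the gas phase, at ωB97M-V/def2-TZVP//B3LYP-D3(BJ)/def2-SVP. The two barriers can now be set beside each other: the barrier in electronic energy above the separated molecules at ωB97M-V/def2-TZVP//B3LYP-D3(BJ)/def2-SVP in the gas phase on the substituted carbon at carbon path, 11.1 kcal/mol, and that on the substituted carbon at oxygen path, 11.6 kcal/mol, are about the same. How wide is the gap? The barrier in electronic energy above the separated molecules at ωB97M-V/def2-TZVP//B3LYP-D3(BJ)/def2-SVP in the gas phase of the substituted carbon at oxygen path and that of the substituted carbon at carbon path lie 0.5 kcal/mol apart, which counts as about the same. Can a gap of that size separate the two paths? The substituted carbon at carbon path and the substituted carbon at oxygen path lie too close to name a winner.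

What about the two products? The reaction energy in electronic energy between the separate, relaxed molecules of the two sides at ωB97M-V/def2-TZVP//B3LYP-D3(BJ)/def2-SVP in the gas phase on the substituted carbon at carbon path, -48.3 kcal/mol, and that on the substituted carbon at oxygen path, -47.5 kcal/mol, are about the same. One question remains for a careful reader: how far does the gap hang on the level of theory? The barrier in electronic energy above the separated molecules at B3LYP-D3(BJ)/def2-SVP in the gas phase on the substituted carbon at oxygen path, 8.0 kcal/mol, is higher than that on the substituted carbon at carbon path, 6.9 kcal/mol.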